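The forecaster had only the drawn structures, the list of bonds that change, and the method to be used; no computed energy, length or charge was on view. The starting material is `C=C(C)C(=O)CCO`, a ketone bearing an isopropenyl group, with a primary alcohol two carbons away. The product is `C=C(C)C(O)CC=O`. With labels the step reads `C=C(C)[C:9](C[CH2:3][OH:8])=[O:6]>>C=C(C)[CH:9](C[CH:3]=[O:8])[OH:6]`. Two hydrogens move. H8 leaves the hydroxyl oxygen O8 for the ketone oxygen O6, and H3 leaves the carbinol carbon C3 for the ketone carbon C9. C3-H3 breaks and O8-H8 breaks, while C9-H3 forms and O6-H8 forms. C3-O8 rises to a double bond and C9-O6 drops to a single bond. The atoms C9, O6, H8, O8, C3 and H3 make up a ring of six atoms at the transition state.

The forecaster reasoned that both transfers could go in one pass around this ring, with nothing to catalyse them. It reasoned that H3 has to bridge two carbons while H8 bridges two oxygens, and that charge would separate within the ring. A costly climb was expected for that reason. The forecaster assumed an exchange with little energy change either way, so H3 should sit about equally distant from C3 and C9. The forecaster thought the proton would trail the hydride somewhat, because the receiving oxygen was still becoming alkoxide-like in its view. O8-H8 was therefore expected to be only moderately stretched. The forecaster concluded that the transition state would lie in the middle of the path.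

Now the geometry of the optimised saddle point, starting with the hydrogen that travels between the carbons. It leaves from a C3-H3 distance of 1.11 Å at the reactant end of the path. At the top, the calculation places it at a C9-H3 distance of 1.58 Å at the transition state and a C3-H3 distance of 1.41 Å. For the new bond to C9, the forecast of 1.35 Å for C9-H3 was 0.23 Å too short.

The other hydrogen starts from an O8-H8 distance of 0.97 Å at the reactant end of the path. The saddle point shows an O8-H8 distance of 1.45 Å at the transition state and an O6-H8 distance of 1.07 Å. The forecast of 1.20 Å for O8-H8 was 0.25 Å too short.

How far has each bond come? A word on definitions: charges are IAO charges and bond orders are Wiberg bond orders in the IAO basis. On the oxygen side, O8-H8 has covered 73% of the way to its product bond order at the transition state, and O6-H8 has covered 72% of the way to its product bond order. On the carbon side, C3-H3 has covered 49% of the way to its product bond order, and C9-H3 has covered 38% of the way to its product bond order. The guess that the proton would trail the hydride does not hold: the proton is ahead. Over the whole ring, the four forming and breaking bonds have made 58% of their change in bond order on average. As to where the saddle point lies on the path, the blind forecast that the transition state would be central holds: the transition state is central.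

That leaves the height of the climb. For the energies, the level is B3LYP-D3(BJ)/def2-SVP in the gas phase and the energies are given in electronic energy, unless something else is named; a barrier is counted from the minimum at the reactant end of the path. The computed path has a barrier of 57.0 kcal/mol in electronic energy above the minimum at the reactant end of the path at B3LYP-D3(BJ)/def2-SVP in the gas phase. Against that figure, the blind forecast of 40.0 kcal/mol for the barrier in electronic energy above the minimum at the reactant end of the path at B3LYP-D3(BJ)/def2-SVP in the gas phase was 17.0 kcal/mol too low.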